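A: Start from the drawing, `C[C:7](=O)[O:5]N[C:8](N)=[O:2]`. The acetyl carbon C7 carries a methyl group and its own carbonyl oxygen, and it is tied to O5. O5 sits on a nitrogen, and that nitrogen is bonded to C8. C8 bears an amino group and the carbonyl oxygen O2.

B: And the product, `C[C:7](=O)[O:2][C:8]1(N)N[O:5]1`?

A: There the acetyl group hangs on O2. O5, the nitrogen and C8 make a three-membered ring, with the amino group still on C8.

B: Then name the bonds.

A: C7-O5 breaks. C7-O2 forms. C8-O5 forms, which closes the small ring. C8-O2 drops to a single bond. The reacting atoms C7, O5, C8 and O2 make a ring of four atoms at the transition state.

B: What would someone say who had only these drawings?

A: The forecaster reasoned that O2 could attack C7, so the acyl shift should open the sequence. It expected O5 to reach for C8 only once it had been freed from the acetyl group. The forecaster concluded that the path would run in two stages through one transition state.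

B: And the position of that transition state?

A: The forecaster argued that the product gives up an intact urea for a small ring, so the step should cost energy and the transition state should lie close to the product. It expected a barrier above those of ordinary acyl transfers, because a small ring would have to close while an acyl oxygen bond breaks.

B: Fine. Before any figure, tell me the conventions.

A: On energies, barriers are counted from the minimum at the reactant end of the path; unless something else is named they are given in electronic energy, in the gas phase, at B3LYP-D3(BJ)/def2-SVP. On bonding, the bond orders are of Wiberg's kind, in the IAO basis.

B: Then walk the path. Take a point in the middle and look at where the acetyl carbon stands between its two oxygens.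

A: In the calculation, at 51% of the stretch of the path in which the bonds change the electronic energy at B3LYP-D3(BJ)/def2-SVP in the gas phase is 50.2 kcal/mol above the minimum at the reactant end of the path, with C8-O5 at 2.19 Å (bond order 0.06), C7-O2 at 1.63 Å (0.57), C7-O5 at 2.05 Å (0.33).

B: Where does the top of the path lie?

A: Further on: the transition state comes at 71% of the stretch of the path in which the bonds change. The climb to it comes out as a 63.0 kcal/mol barrier in electronic energy above the minimum at the reactant end of the path at B3LYP-D3(BJ)/def2-SVP in the gas phase. A single-point refinement on the same geometry yields a 60.8 kcal/mol barrier in electronic energy above the minimum at the reactant end of the path at ωB97M-V/def2-TZVP//B3LYP-D3(BJ)/def2-SVP in the gas phase.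

B: How does that height sit against the blind number?

A: The blind forecast of 55.0 kcal/mol for the barrier in electronic energy above the minimum at the reactant end of the path at B3LYP-D3(BJ)/def2-SVP in the gas phase was 8.0 kcal/mol too low.

B: And the position?

A: The blind forecast that the transition state would be late holds: judged by how far the bond changes have come, the transition state is late.

B: Now the small ring. How does its closing bond stand against the two acetyl bonds at the top?

A: Computed bond orders say that C7-O5 is further along than C8-O5 at the transition state, and C7-O2 is further along than C8-O5 at the transition state.

B: That is one point only. What about the whole sequence?

A: For the breaking bond and the ring bond, the blind forecast that C7-O5 would change before C8-O5 along the path holds: along the path C7-O5 changes before C8-O5.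

B: Does the energy profile show separate stages?

A: On the shape of the profile, the forecast that the path would run in two stages does not hold: the path has a single stage.

B: Finish at the product end. Look at the three-membered ring and at the old acetyl link.

A: The optimised path ends like this: at 100% of the stretch of the path in which the bonds change the electronic energy at B3LYP-D3(BJ)/def2-SVP in the gas phase is 45.6 kcal/mol above the minimum at the reactant end of the path, with C8-O5 at 1.41 Å (bond order 0.86), C7-O2 at 1.41 Å (0.89), C7-O5 at 2.54 Å (0.01).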